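Bonds to sort out in `COC(OC)[C@:11]12[CH:10]=[CH:2][C@H:8]([CH:5]=[CH:1]1)[CH2:7][CH2:3]2>>COC(OC)[c:11]1[cH:10][cH:2][cH:8][cH:5][cH:1]1.[CH2:7]=[CH2:3]`: C11-C3 and C8-C7 are the two that break. As drawn, from left to right, this step is a retro-Diels-Alder loss of an alkene from a bicyclooctadiene to an arene. The reactant, `COC(OC)[C@:11]12[CH:10]=[CH:2][C@H:8]([CH:5]=[CH:1]1)[CH2:7][CH2:3]2`, has three two-carbon bridges between C11 and C8: one through C10 and C2, one through C1 and C5, one through C3 and C7. C11 also carries the dimethoxymethyl group, whose central carbon holds two methoxy groups and one hydrogen. C8 carries one hydrogen. C3 and C7 are methylene carbons. With C11-C3 and C8-C7 broken, those two carbons come off as ethene, `[CH2:7]=[CH2:3]`, and C7-C3 rises to a double bond. The other six atoms, C11, C10, C2, C8, C5 and C1, make up the ring of `COC(OC)[c:11]1[cH:10][cH:2][cH:8][cH:5][cH:1]1`, a benzene ring with the dimethoxymethyl group on C11 and one hydrogen on each of the other five. C10-C2 and C5-C1 are drawn double in the reactant, and C11-C10, C11-C1, C2-C8 and C8-C5 are drawn single there; the product has each of them as a bond of the benzene ring. The zero of every barrier is the reactant at its lowest located minimum; nothing was optimised in a solvent model: the gas-phase geometries are kept, and the energy in such a model is computed on them as they are; the level is B3LYP-D3(BJ)/def2-SVP throughout, and the kind of energy is electronic. The barrier of this step is 28.1 kcal/mol in the gas phase, 27.7 kcal/mol in a conductor-like polarizable continuum model of acetonitrile, a shift of -0.4 kcal/mol with the change of medium. With 158 steps of this class counted, the shift of the barrier has -0.7 kcal/mol as its median and -1.2 kcal/mol to -0.1 kcal/mol as the span of eight in ten; this step belongs to those counted and lies within that span. When a further step of the class is taken up, take 0.7 kcal/mol off the value in the gas phase, and the result estimates that step's barrier in the conductor-like model of acetonitrile; the margin that goes with the estimate is 0.6 kcal/mol, the farthest that the span runs from its median; the margin tells how well the one medium's barrier can stand in for the other's, nothing on the continuum model's accuracy; the margin of this class is larger than half of its median shift (0.6 kcal/mol against 0.7 kcal/mol): in eight of ten counted steps the barrier shifts the same way, by -1.2 kcal/mol at one end and -0.1 kcal/mol at the other. On the present step 28.1 kcal/mol less 0.7 kcal/mol comes out at 27.4 kcal/mol; in the conductor-like model of acetonitrile the calculation finds 27.7 kcal/mol; the gap, 0.3 kcal/mol, lies inside the margin; with nothing taken off the gap would be 0.4 kcal/mol.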